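`[C:1](C)(C)([C@H:9]1[CH2:6][CH2:4][C@@H:2]([C:7]([O:3]C[C@@]2(OC(=O)/C(=C/c3cn(C)c4c3cccc4)C2)CO)=O)[CH2:8][CH2:5]1)C`

The rings first. An indole with a methyl group on its nitrogen is joined through a carbon-carbon double bond to a five-membered lactone. That lactone carries a hydroxymethyl group and, on the same carbon, a methylene arm leading to the ester oxygen O3. From O3 the chain runs to the ester carbon C7, which sits on C2 of a cyclohexane ring, and C9 across that ring holds a tert-butyl group through C1. Here is the whole thing: `[C:1](C)(C)([C@H:9]1[CH2:6][CH2:4][C@@H:2]([C:7]([O:3]C[C@@]2(OC(=O)/C(=C/c3cn(C)c4c3cccc4)C2)CO)=O)[CH2:8][CH2:5]1)C`

No bond forms or breaks: this is a cyclohexane ring leaving its chair. The moving atoms are the ring itself, C2-C8-C5-C9-C6-C4, and the lactone and indole end hangs off C7 through O3. OrbMol v2 (a neural network potential) provided the geometries and energies.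

The forecaster read the start as a cis-type pair across the ring, with the tert-butyl group on C9 equatorial and the ester carbon C7 on C2 axial. That chair already carried some strain, the forecaster reasoned, as C7 pressed against the axial hydrogens two bonds from C2, though the flat ester group could turn its face to soften this. A twist-boat could then set both substituents in roomy, nearly equatorial spots, and that relief came straight off the end energy of a bare cyclohexane. The barrier was judged to fall by less, because the transition state released only part of the axial strain and might need some eclipsing near the tert-butyl group. The trigonal C7 eased torsion a little, and the strained start lifted the reference energy. O3, the lactone and the indole were taken to simply follow along, adding conformational noise but no real through-space effect.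

Now the calculation, geometry first. The chair is the one in which C7 on C2 is axial and C1 on C9 is equatorial. The two minima are a chair and a twist-boat. Along the way, the ring's puckering amplitude moves from 0.56 Å through 0.58 Å at the top of the barrier to 0.77 Å. The group joined through C7-C2 turns as well. Counting starts at the starting minimum, with gas-phase electronic energy. The path tops out at a saddle point 10.8 kcal/mol above the start. A single starting conformer lies behind the barrier. On the barrier the forecaster gave 9.5 kcal/mol, which is 1.3 kcal/mol too low. The step ends 5.8 kcal/mol above its start. For the end minus the start the forecast stood at 4.0 kcal/mol, 1.8 kcal/mol too low. The twist-boat holds on with 5.0 kcal/mol for the reverse step. The potential imitates ωB97M-V with def2-TZVPD. Note to self: a chair with an axial group need not be the lower of the ring's two chairs. The step ends short of the other chair, which was not computed.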